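A: The problem. Take the step `C/[C:7](C[C@H:5](C)[CH:9]=O)=[CH:4]\O>>C[C@:7]1([C@@H:4](O)[CH:9]=O)C[C@@H:5]1C`, in which an open-chain enol aldehyde gives a cyclopropane that carries a hydroxy aldehyde side chain. How high is the barrier, and what is the reaction energy? The convention for the answer: barriers are counted from the reactant as the data set optimised it on its own; unless something else is named they are given in electronic energy, in the gas phase, at B3LYP-D3/TZVP. Bond orders and charges are ours, at B3LYP-D3(BJ)/def2-SVP on the geometries of the RGD1 data set; the energies are that set's own, at B3LYP-D3/TZVP; the set assigned the saddle point to this reaction with a trained classifier, and it reports no path followed from it at a DFT level.

B: Read the structures for me. Which bonds change?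

A: In the reactant C5 carries a methyl group, the formyl carbon C9 and a methylene group, and that methylene group is bonded to C7. C7 is double-bonded to C4, which bears the hydroxyl group. In the product C5, the methylene carbon and C7 make up a three-membered ring, so C5-C7 forms. The formyl group now sits on C4, so C4-C9 forms and C5-C9 breaks. C7-C4 drops to a single bond.

B: So the formyl group changes its partner from C5 to C4 while the ring closes. What kind of transition state does that give?

A: The reacting atoms C5, C7, C4 and C9 form a ring of four atoms. Each of them sits on two of the four changing bonds.

B: Then the open question is how far each bond has come at the saddle point. What do you count with?

A: For the bookkeeping, the charges are IAO charges and the bond orders are of Wiberg's kind, in the IAO basis, at B3LYP-D3(BJ)/def2-SVP on the data set's geometries. On the migrating formyl carbon, C4-C9 has made 80% of its change in bond order at the transition state, and C5-C9 has made 42% of its change in bond order.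

B: And the ring closure?

A: There C5-C7 has made 26% of its change in bond order. Between the two new bonds, C5-C7 at the transition state, 2.07 Å, is longer than C4-C9, 1.63 Å.

B: What has become of the former double bond?

A: The calculation gives a bond order of 1.09 for C7-C4 at the transition state.

B: How evenly do the changes run, and where does the saddle point stand overall?

A: The calculation gives a synchronicity of 0.69 at the transition state. For the mean, on average the three forming and breaking bonds stand at 49% of their change in bond order at the transition state, and the saddle point is central.

B: Is there charge on the two atoms that have to close the ring?

A: The calculation puts -0.18 e on C5 at the transition state and 0.19 e on C7.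

B: Now the energy. How high is the climb for a four-atom ring of this kind?

A: The calculation gives a barrier of 71.5 kcal/mol in electronic energy at B3LYP-D3/TZVP in the gas phase (above the reactant as the data set optimised it on its own).

B: And the balance between the two sides, with a double bond traded for a three-membered ring?

A: The calculation gives a reaction energy in electronic energy at B3LYP-D3/TZVP in the gas phase (between the molecules of the two sides, each as the data set optimised it on its own) that comes to 9.7 kcal/mol.

B: What does the way back cost?

A: For the back reaction the calculation gives a reverse barrier in electronic energy at B3LYP-D3/TZVP in the gas phase (above the product as the data set optimised it on its own) that comes to 61.8 kcal/mol.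

Answer: a barrier of 71.5 kcal/mol in electronic energy at B3LYP-D3/TZVP in the gas phase (above the reactant as the data set optimised it on its own); a reaction energy of 9.7 kcal/mol in electronic energy at B3LYP-D3/TZVP in the gas phase (between the molecules of the two sides, each as the data set optimised it on its own).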